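The groups at the reacting atoms can be read directly from the reaction as drawn: `COC(=O)[CH:1]=[N+:4]=[N-:8].C/[N:2]=[CH:7]/CC(F)(F)F>>COC(=O)[C@H:1]1[N:4]=[N:8][N:2](C)[C@@H:7]1CC(F)(F)F`. The step drawn here, read from left to right, is a 1,3-dipolar cycloaddition of a diazo compound to an imine. In the diazo compound, C1 carries one hydrogen and a methyl ester group, whose carbonyl carbon is bonded directly to C1. C1 is joined by a double bond to N4, which bears a formal positive charge, and N4 is joined by a double bond to the terminal atom N8, which bears a formal negative charge. The reacting chain of this molecule is C1, N4 and N8, with the ester group on its carbon end and no substituent on N8. In the imine, N2 carries a methyl group and is joined by a double bond to C7. C7 carries one hydrogen and a methylene group, and that methylene group carries a trifluoromethyl group, one carbon away from the reacting atom C7. The diazo compound thus supplies three ring atoms and the imine two. Two bonds form: C1-C7 links the carbon end of the diazo compound to the carbon of the imine, and N8-N2 links the terminal nitrogen to the imine nitrogen. C1-N4 drops to a single bond, and C7-N2 drops to a single bond. The new five-membered ring is uncharged and holds a double bond between N4 and N8. C1 now bears the ester group, and C7 the side chain with the trifluoromethyl group; both are stereocentres with the configurations drawn, and N2 keeps its methyl group. Both barriers are electronic energies in the gas phase, counted from the separated molecules, on geometries from B3LYP-D3(BJ)/def2-SVP. The barrier of this step: 19.8 kcal/mol at B3LYP-D3(BJ)/def2-SVP; 23.4 kcal/mol at B3LYP-D3(BJ)/def2-TZVP; the move, +3.6 kcal/mol. Among the 46 steps of its class computed alike the median move is +3.2 kcal/mol; between +2.3 kcal/mol and +4.9 kcal/mol lie eight of ten: this step lies inside that span. What to allow for on a next step of this class computed alike: 1.7 kcal/mol around the barrier at B3LYP-D3(BJ)/def2-SVP with the class's median added, as in eight of ten or more of these steps. This step's own sum, 23.0 kcal/mol, misses its barrier at B3LYP-D3(BJ)/def2-TZVP by 0.4 kcal/mol: within the allowance; with nothing added the two barriers lie 3.6 kcal/mol apart; this step is one of the 46 steps counted.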